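How far along its path does the saddle point of this step lie, how does that position go with the reaction energy, and does the step stand with the others of its class?

At the reactant end of the path, before any bond has started to change, the molecule is `COC(=O)[C:3](=[O:7])[CH2:9][Si:6](C)(C)C`, and the path ends at `COC(=O)[C:3]([O:7][Si:6](C)(C)C)=[CH2:9]`. As drawn, from left to right, this step is a 1,3-shift of a silyl group from carbon to oxygen.

Take the reactant atom by atom. C3 is a ketone carbon: it carries O7 by a double bond, C9 by a single bond, and on its third side the carbonyl carbon of a methyl ester group. C9 is a methylene carbon with two hydrogens, joined by single bonds to C3 and to Si6. Si6 bears three methyl groups, and C9 is its fourth neighbour. O7 is bonded to C3 alone. The reacting atoms make up a chain, Si6 on C9, C9 on C3, C3 on O7, and the ester group stands directly on C3, the middle atom of the stretch C9, C3, O7.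

Four bonds change in this step. Si6-O7 forms. Si6-C9 breaks. C9-C3 rises to a double bond. C3-O7 drops to a single bond. One bond forms, one breaks, and two change their order.

Now the product, read the same way. O7 has two neighbours, C3 and Si6. C9 is a methylene end: it keeps its two hydrogens, is double-bonded to C3, and has no bond to silicon. Si6 keeps its three methyl groups, and O7 is its fourth neighbour. C3 has the same three neighbours at both ends of the path: O7, C9 and the ester group. The ester group itself is unchanged as drawn, and none of its bonds is among the four that change. No hydrogen moves, and reactant and product hold the same atoms, joined differently.

Counted from the minimum at the reactant end of the path, the energies are electronic, at B3LYP-D3(BJ)/def2-SVP in the gas phase; how far a bond has come is measured by the share made of its change in Wiberg bond order from end to end of the path. The barrier comes to 37.3 kcal/mol, the reaction energy to -11.7 kcal/mol. At the saddle point Si6-O7 measures 2.04 Å (bond order 0.37) and Si6-C9 measures 2.31 Å (bond order 0.35). 53%: so far, on the mean, the two forming and breaking bonds have come at the saddle point; over 56 steps of the class, computed alike, the median is 54%, and the middle eight tenths run from 52% to 55%: this step lies at the lower edge of that span, within a point of its end. Cut in two at their median reaction energy, -7.7 kcal/mol, these steps stand so: the more downhill half has its saddle points at a median of 54%, the other half at 54%: within a point of each other: in this class the two halves do not part; this step is of the more downhill half. Beside two other classes computed alike, from the most downhill on, each with its median reaction energy and the median of how far the bonds have come at its saddle points: 151 steps of the kind a 1,3-dipolar cycloaddition of a nitrile imine to an alkyne: -107.7 kcal/mol, 15%; this step's own class, 56 steps: -7.7 kcal/mol, 54%; 164 steps of the kind a [2+2] cycloreversion of a beta-lactone to a ketene and a carbonyl compound: +25.2 kcal/mol, 62%. In this step's class the bonds have come within 2 points of the class's median in eight of ten or more of the steps: so much to allow for on a next step of the class.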